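`CC(C)CC(C)(C)[C:4]#[CH:9].Cl[B:5](Cl)[Cl:7]`

Student: What exactly changes when this alkyne meets boron trichloride, and what margin should I keep on the number for a step of this kind?

Tutor: Start with the groups at the triple bond of the alkyne. C9 carries one hydrogen. C4 carries a carbon that bears two methyl groups and an isobutyl group, and that carbon has no hydrogen of its own. The other molecule is boron trichloride, in which B5 bears three chlorine atoms, Cl7 among them. The reaction as drawn is `CC(C)CC(C)(C)[C:4]#[CH:9].Cl[B:5](Cl)[Cl:7]>>CC(C)CC(C)(C)/[C:4](=[CH:9]/[Cl:7])[B:5](Cl)Cl`. As drawn, from left to right, this step is a haloboration of an alkyne, boron and the halogen adding to one side over four centres. The left side holds two separate molecules and the right side holds one. On the right side, C4-B5 forms, joining boron to the alkyne carbon that holds the branched group, and C9-Cl7 forms at the carbon that holds the hydrogen. B5-Cl7 breaks, and Cl7 passes from B5 to C9. C4-C9, drawn triple in the alkyne, is drawn double in the product, an alkene. In that product B5 is bonded to C4 and to two chlorine atoms, as a dichloroboryl group, and C9 has Cl7 and a hydrogen as its substituents.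

The geometries come from B3LYP-D3(BJ)/def2-SVP and stay the same at both levels; each reaction energy is taken between the separate, relaxed molecules of the two sides; the comparison is of electronic energies in the gas phase. This step's reaction energy is -18.5 kcal/mol at B3LYP-D3(BJ)/def2-SVP and -14.4 kcal/mol at B3LYP-D3(BJ)/def2-TZVP; that is a shift of +4.1 kcal/mol. Among the 87 steps counted for this class, the shift has its median at +3.3 kcal/mol; +2.4 kcal/mol to +4.2 kcal/mol holds eight of ten; this step, one of those counted, lies inside that span. On a further step of the class, the estimate of the reaction energy at B3LYP-D3(BJ)/def2-TZVP is the value at B3LYP-D3(BJ)/def2-SVP plus 3.3 kcal/mol, usually to within 0.9 kcal/mol, as far as that span reaches from the median; the margin is on the shift between the two levels alone, not on how accurate either level is. Applied to this step, the rule turns -18.5 kcal/mol into -15.2 kcal/mol (plus 3.3 kcal/mol); the value computed at B3LYP-D3(BJ)/def2-TZVP is -14.4 kcal/mol, a gap of 0.8 kcal/mol, inside the margin; taken over unchanged, the value at B3LYP-D3(BJ)/def2-SVP would lie 4.1 kcal/mol from the one at B3LYP-D3(BJ)/def2-TZVP.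

How often such an estimate holds was counted on some computed cases of the class; for further cases it may hold less often.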